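Can you take me through this step atom by atom, starting from what is attached where?

Let us start with the groups at the reacting atoms, as they stand in the drawing: `C[C:8](C)=[CH:5][CH2:6][O:7][S@@:1](=O)c1cccc([N+](=O)[O-])c1>>C[C:8](C)([CH:5]=[CH2:6])[S:1](=O)(c1cccc([N+](=O)[O-])c1)=[O:7]`. The step drawn here, read from left to right, is a [2,3] rearrangement of an allyl sulfinate to an allyl sulfone.

On the left, C8 carries two methyl groups and a double bond to C5. C5 bears one hydrogen and is joined to C6, a methylene carbon with two hydrogens. C6 is bonded to O7, and O7 is bonded to S1. Besides O7, S1 holds a double-bonded oxygen that has no label and a benzene ring, and that ring has a nitro group meta to the sulfur. The drawing gives S1 a stereo mark on this side.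

On the right stands the sulfone. S1 has four partners here: C8, O7, the unlabelled oxygen and the same nitro-substituted ring. Both oxygens are double-bonded to S1, and the drawing has no stereo mark at S1. C8 carries its two methyl groups, S1 and C5, and C5 is double-bonded to C6, which is a methylene end.

C8-S1 is the new bond, and C6-O7 is lost. O7 leaves C6 and keeps S1 as its partner, and O7-S1 rises to a double bond. In the carbon chain, C5-C6 rises to a double bond and C8-C5 drops to a single bond. At the transition state, S1, O7, C6, C5 and C8 make a ring of five atoms.

By reaction energy is meant the difference between the reactant and the product, each at its lowest located minimum; the comparison is of electronic energies in the gas phase; the geometries come from B3LYP-D3(BJ)/def2-SVP and stay the same at both levels. This step's reaction energy is -5.5 kcal/mol at M06-2X/def2-TZVP and -7.7 kcal/mol at ωB97M-V/def2-TZVP; that is a shift of -2.2 kcal/mol. In this class, with 98 steps counted, the shift has a median of -2.1 kcal/mol, eight of ten from -2.4 kcal/mol to -1.8 kcal/mol; this step is not among those counted; it lies inside that span. On a further step of the class, take 2.1 kcal/mol off the value at M06-2X/def2-TZVP, and the result estimates that step's reaction energy at ωB97M-V/def2-TZVP, give or take 0.3 kcal/mol, that span's farthest reach from its median; the margin is on the shift between the two levels alone, not on how accurate either level is. Worked on this step, -5.5 kcal/mol less 2.1 kcal/mol makes -7.6 kcal/mol, where ωB97M-V/def2-TZVP gives -7.7 kcal/mol; the difference, 0.1 kcal/mol, is inside the margin; if the 2.1 kcal/mol is left out, the gap comes to 2.2 kcal/mol.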